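`CC[C@@H:8]([CH2:3]C=O)[N+:5](C)(C)[O-:4]>>CC/[CH:8]=[CH:3]/C=O.C[N:5](C)[OH:4]`

`CC[C@H:8]([CH2:3]C(F)(F)F)[N+:5](C)(C)[O-:4]>>CC/[CH:8]=[CH:3]/C(F)(F)F.C[N:5](C)[OH:4]`

The two reactions drawn here belong to one class: read from left to right, each is a Cope elimination.

In both the formyl member and the trifluoromethyl member, the reacting core is the same: a tertiary amine oxide in which N5 carries two methyl groups and a formal positive charge, and is bonded to the formally negative O4 and to C8 of a carbon chain. C8 also bears an ethyl group and one hydrogen, and its neighbour C3 bears H3, a second hydrogen and the varied group. In both reactions H3 passes from carbon to oxygen: the H3-O4 bond forms, the H3-C3 bond breaks, and the C8-N5 bond breaks. C3-C8 rises to a double bond. The one change is the group on C3: a formyl group in the formyl member, a trifluoromethyl group in the trifluoromethyl member. That group is attached through its carbon directly to C3, a reacting atom, and stands next to C8. Both reactions give two products. One is dimethylhydroxylamine, in which N5 keeps its two methyl groups and O4 carries the former H3. The other is an alkene with the ethyl group on C8 and the varied group on C3, drawn trans across C3-C8: an unsaturated aldehyde from the formyl member, a trifluoromethyl alkene from the trifluoromethyl member.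

At 1.0 kcal/mol or less a gap counts as too close to call; each structure is optimised at B3LYP-D3(BJ)/def2-SVP, and the harmonic frequencies are computed on it at the same level; every barrier below is computed at B3LYP-D3(BJ)/def2-SVP in the gas phase; for either member a barrier is the height above the reactant at its lowest located minimum; a free energy here means 298.15 K and an ideal gas at 1 atm for every molecule.

The formyl member comes to a barrier of 6.0 kcal/mol in electronic energy, the trifluoromethyl member to one of 12.8 kcal/mol; the formyl member's is the lower by 6.8 kcal/mol.

In free energy the calculation gives 2.4 kcal/mol for the formyl member and 8.0 kcal/mol for the trifluoromethyl member; the gap is 5.6 kcal/mol, and the lower barrier is the formyl member's.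

The formyl member's barrier moves by -3.6 kcal/mol from electronic energy to free energy, the trifluoromethyl member's by -4.8 kcal/mol; with its sign, as the trifluoromethyl member's barrier less the formyl member's, the gap reads +6.8 kcal/mol and then +5.6 kcal/mol: a move of 1.2 kcal/mol.

Taking the counted pairs of the class together, 65 pairs of 82 reactions, a barrier's move has a median size of 4.5 kcal/mol, a gap's move one of 0.9 kcal/mol, and eight of ten gaps move by no more than 1.5 kcal/mol; taken over the 57 pairs whose gap is called in electronic energy: the same order in free energy in 46, the other order in none, too close to call in 11; this pair is among those counted.

As for a further pair of this class, the gap in free energy is estimated as the gap in electronic energy, plus or minus 1.5 kcal/mol in eight cases of ten; against a gap's 0.9 kcal/mol, a barrier's own median move is 4.5 kcal/mol: twice as much or more; the 1.5 kcal/mol comes from the spread of the gaps' moves and says nothing of the error of the harmonic treatment.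

Here the gap moves by 1.2 kcal/mol, which is within the allowance of 1.5 kcal/mol; and the order stands: the lower barrier is the formyl member's in electronic energy and in free energy.

How often such an estimate holds was counted on some computed cases of the class; for further cases it may hold less often.

Outside that comparison, on the same geometries, the more reliable ωB97M-V/def2-TZVP gives electronic barriers of 10.5 kcal/mol for the formyl member and 20.7 kcal/mol for the trifluoromethyl member.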